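How far along its path does the saddle point lie when this five-membered ring gives up sulfur dioxide, and does the step go with its class?

Good question, and we start with what the drawing itself tells us: the groups on and next to the reacting atoms. The reactant, with its labels, is `CC(=O)O[C:9]1=[CH:8][C@H:7](C)[S:4](=O)(=O)[CH2:3]1`. Read it round the ring. S4 carries two oxygens, each doubly bonded, and it is joined to two carbons, C3 and C7. C3 is a plain methylene: two hydrogens and no substituent, with C9 as its other neighbour. C7 carries a methyl group and one hydrogen, and it is a stereocentre as drawn. Its other neighbour is C8, which holds a single hydrogen. C8 is doubly bonded to C9, and C9 carries the acetoxy group, attached through its single-bonded oxygen. So the ring has five members, S4, C3, C9, C8 and C7, and each carbon bonded to sulfur is joined directly to one end of the carbon-carbon double bond. The methyl group stands on a carbon bonded to sulfur, the acetoxy group on a carbon that has no bond to sulfur, and C3 bears neither.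

Now the whole change as drawn: `CC(=O)O[C:9]1=[CH:8][C@H:7](C)[S:4](=O)(=O)[CH2:3]1>>CC(=O)O[C:9](/[CH:8]=[CH:7]/C)=[CH2:3].O=[S:4]=O`. The step drawn here, read from left to right, is a cheletropic loss of sulfur dioxide from a 3-sulfolene to a diene.

Let us walk through it bond by bond. Two bonds break, C7-S4 and C3-S4, and both belong to the same sulfur atom. S4 leaves with its two oxygens as `O=S=O`. The four carbons C3, C9, C8 and C7 remain linked as an open chain, and the bonds within that chain change their order. C7-C8 rises to a double bond. C9-C3 rises to a double bond. C8-C9 drops to a single bond. The diene `[CH2:3]=[C:9](/[CH:8]=[CH:7]/C)OC(C)=O` has a methylene end at C3, keeps the acetoxy group on C9 and the methyl group on C7, and its double bond between C7 and C8 is drawn trans. C7 is a stereocentre no longer: it is now a doubly bonded carbon with one hydrogen. Where, then, between these two ends does the saddle point stand?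

At B3LYP-D3(BJ)/def2-SVP in the gas phase: electronic energies, counted from the minimum at the reactant end of the path; a bond's progress is the share made of its change in Wiberg bond order between the path's two ends. The barrier comes to 19.2 kcal/mol, the reaction energy to -0.2 kcal/mol. At the saddle point C7-S4 measures 2.45 Å (bond order 0.28) and C3-S4 measures 2.15 Å (bond order 0.44). There the two breaking bonds have come 53% of their way on the mean; in its class, 408 steps computed alike, the median is 54% and eight of ten lie between 50% and 58%: this step lies inside that span. Halved at the median of their reaction energies, +1.1 kcal/mol, these steps show a median of 54% at the saddle points of the half with the lower reaction energies and of 55% in the other half: within a point of each other: in this class the two halves do not part; this step is of the half with the lower reaction energies. Its class beside two others computed alike, in the order of their median reaction energies; each gives that median and the median of how far the bonds have come at the saddle points: a 1,3-dipolar cycloaddition of an azomethine imine to an alkyne, 57 steps: -58.7 kcal/mol, 24%; a retro-Diels-Alder loss of an alkene from a bicyclooctadiene to an arene, 43 steps: -10.3 kcal/mol, 50%; this step's class, 408 steps: +1.1 kcal/mol, 54%. Within 4 points of the median of this step's class: there lie eight of ten or more of its steps, and so much a next step of the class has to allow for. On the same geometries the more reliable ωB97M-V/def2-TZVP gives this step a barrier of 32.3 kcal/mol and a reaction energy of +13.5 kcal/mol. In electronic energy the step is therefore uphill, not downhill. At ωB97M-V/def2-TZVP the median reaction energy for this step's class would be about +14 kcal/mol in place of +1.1 kcal/mol.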